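`C[Si](C)(C)[CH2:4][c:2]1[n:8][o:5][c:9](=O)[o:6]1>>C[Si](C)(C)[CH2:4][N:8]=[C:2]=[O:6].O=[C:9]=[O:5]`

`CC[CH2:4][c:2]1[n:8][o:5][c:9](=O)[o:6]1>>CC[CH2:4][N:8]=[C:2]=[O:6].O=[C:9]=[O:5]`

The two reactions drawn here belong to one class: read from left to right, each is a loss of carbon dioxide from a dioxazolone to an isocyanate (the Lossen type).

Both reactions start from the same ring, a five-membered dioxazolone with a carbonyl group on it. Going round the ring, C2 is bonded to N8, N8 to O5, O5 to C9 and C9 to O6, and O6 closes the ring back onto C2. C9 holds the carbonyl oxygen. Outside the ring, C2 carries a side chain through its methylene carbon, C4.

The bond changes are the same in the (trimethylsilyl)methyl member and the propyl member: C4-C2 breaks, N8-O5 breaks, C9-O6 breaks, and C4-N8 forms. That puts the side chain on N8 in place of C2, and the ring comes apart into two products. One is the isocyanate, in which C4 is bonded to N8 and the chain runs on from N8 through C2 to O6. The other is carbon dioxide, built from C9, O5 and the carbonyl oxygen.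

The one change between the members lies in the side chain. In the (trimethylsilyl)methyl member C4 carries a trimethylsilyl group, with silicon bonded directly to C4; in the propyl member C4 carries an ethyl group in that place. C4 forms one bond and breaks another, and the changed group stands directly on it.

All barriers here come from one level, B3LYP-D3(BJ)/def2-SVP, in the gas phase; both members' barriers are counted from the reactant at its lowest located minimum; a gap is called only where it is larger than 1.0 kcal/mol; one set of geometries, from B3LYP-D3(BJ)/def2-SVP, serves both kinds of energy, and the harmonic frequencies come from there too; a free energy here means 298.15 K and an ideal gas at 1 atm for every molecule.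

The (trimethylsilyl)methyl member's barrier stands at 38.1 kcal/mol and the propyl member's at 39.2 kcal/mol in electronic energy: the two lie 1.1 kcal/mol apart, and the (trimethylsilyl)methyl member has the lower barrier.

The (trimethylsilyl)methyl member comes to a barrier of 34.5 kcal/mol in free energy, the propyl member to one of 35.2 kcal/mol, a gap of 0.7 kcal/mol: too close to call.

With the change of the kind of energy the (trimethylsilyl)methyl member's barrier moves by -3.6 kcal/mol and the propyl member's by -4.0 kcal/mol; with its sign, as the propyl member's barrier less the (trimethylsilyl)methyl member's, the gap reads +1.1 kcal/mol and then +0.7 kcal/mol: a move of 0.4 kcal/mol.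

Across 269 counted pairs of 190 reactions in this class, the same change of the kind of energy moves a barrier by 4.3 kcal/mol in the median and a pair's gap by 0.2 kcal/mol, sizes without sign; eight of ten gaps move by 0.5 kcal/mol or less; the order that is called in electronic energy, in 63 pairs, stands in free energy in 36, is turned round in none and is too close to call in 27; this pair is one of those counted.

Where a further pair of the class comes in, the gap in free energy is usually found within 0.5 kcal/mol of the gap in electronic energy; a barrier by itself moves by 4.3 kcal/mol in the median, at least twice as far as a gap (0.2 kcal/mol); these numbers are on the change of the kind of energy alone, not on how true the harmonic treatment is.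

With 0.4 kcal/mol, the move of this pair's gap lies within the allowance of 0.5 kcal/mol; the pair's order, called in electronic energy, comes too close to call in free energy.

How often such an estimate holds was counted on some computed cases of the class; for further cases it may hold less often.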